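Reading the drawing, for later. In `C[C:3](C)=[C:5]=O` two methyl groups sit on C3, and C3 is double-bonded to C5, which also carries a doubly bonded oxygen. In `CCC(C)=[C:2]=[O:1]` C2 is double-bonded to O1 and to a carbon bearing one methyl and one ethyl group. The product side is `CC/C(C)=[C:2]1\[C:3](C)(C)[C:5](=O)[O:1]1`. The step drawn here, read from left to right, is a [2+2] cycloaddition of two ketenes to a 4-alkylidene beta-lactone (the diketene type).

The product holds one four-membered ring. Its ring atoms run C2, C3, C5, O1 and back to C2. New on the product side are C3-C2 and C5-O1, each a single bond joining an atom of one ketene to an atom of the other. C3-C5 drops to a single bond, and C2-O1 drops to a single bond. At C3 the two methyl groups now stand on a ring carbon with four single bonds. C5 is the carbonyl carbon of the ring, with the outer oxygen doubly bonded to it. C2 is the ring carbon with the double bond outside the ring, and the other end of that double bond bears the methyl and the ethyl group. That double bond is drawn with the ethyl group on the side of C3 and the methyl group on the side of O1.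

The two levels differ in how the energy is computed, not in the structures: the geometries are those of B3LYP-D3(BJ)/def2-SVP; the energies are electronic, in the gas phase; reaction energies are differences between the separate, relaxed molecules of the two sides. This step's reaction energy reads -34.4 kcal/mol at M06-2X/def2-TZVP and -36.9 kcal/mol at ωB97M-V/def2-TZVP; the shift is -2.5 kcal/mol. In this class, with 134 steps counted, the shift has its median at -1.9 kcal/mol; -2.5 kcal/mol to -1.3 kcal/mol holds eight of ten; this step is not among those counted; it lies at the lower end of that span. For a further step of this class, its reaction energy at M06-2X/def2-TZVP less 1.9 kcal/mol stands for the one at ωB97M-V/def2-TZVP, usually to within 0.6 kcal/mol (how far that span reaches from its median); the margin is on the shift between the two levels alone, not on how accurate either level is. This step by the rule: -34.4 kcal/mol less 1.9 kcal/mol comes to -36.3 kcal/mol; at ωB97M-V/def2-TZVP the calculation gives -36.9 kcal/mol, 0.6 kcal/mol away, inside the margin.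

How often such an estimate holds was counted on some computed cases of the class; for further cases it may hold less often.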